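`C[C:2]1=[C:5](c2ccccc2Cl)[CH2:8][C:4](=[O:6])[CH2:7]1`

A methyl group sits on C2 and an ortho-chlorophenyl group on C5, the two carbons of the ring double bond, in this reaction: `C[C:2]1=[C:5](c2ccccc2Cl)[CH2:8][C:4](=[O:6])[CH2:7]1>>C[C:2]([C:5](c1ccccc1Cl)=[CH2:8])=[CH2:7].[C-:4]#[O+:6]`. The starting material is a ketone with five atoms in its ring. Its carbonyl carbon C4 carries O6 and stands between two methylene carbons, C8 and C7. C8 is attached to C5, the carbon with the aryl group, and C7 to C2, the carbon with the methyl group. The chlorine stands on the aryl carbon next to the one bonded to C5. Two bonds break in this step, C8-C4 and C7-C4, and the ring opens as the carbonyl carbon goes out of it. C4 leaves with O6 as carbon monoxide, drawn with a triple bond, a formal minus charge on carbon and a formal plus charge on oxygen. The other product is an open-chain diene. In it C8-C5 rises to a double bond, C2-C7 rises to a double bond, and C5-C2 drops to a single bond, with C8 and C7 each now a methylene end. As drawn, this reaction is a cheletropic loss of carbon monoxide from a cyclic ketone to a diene; a card (a summary in numbers, counted over reactions of one class) of that class is counted over 32 such reactions that we have computed ourselves; these reactions all start from a 3-cyclopentenone with a chloro, methoxycarbonyl, methyl, phenyl or trifluoromethyl group on one double-bond carbon and an aryl or hetaryl group on the other. From member to member of the card the group on the other double-bond carbon changes. Energies are electronic energies at ωB97M-V/def2-TZVP//B3LYP-D3(BJ)/def2-SVP in the gas phase; a barrier counts from the minimum at the reactant end of the path. The card's barriers: median 57.3 kcal/mol; eight in ten from 55.0 kcal/mol to 58.1 kcal/mol. How far the median of the others carries as an estimate, the members show: left out in turn and given it, they are missed by 0.9 kcal/mol on the mean; for 81% of them it lies within two kcal/mol. Estimated from the other members alone, this reaction's barrier is 57.3 kcal/mol. Computed for this reaction itself, the barrier is 57.5 kcal/mol. The range of eight in ten of the card's barriers has this one inside it. The estimate stands 0.2 kcal/mol too low, which is smaller than the 0.9 kcal/mol that the card errs by on the mean. The card tells the two breaking bonds by their length: in each of its reactions the shorter one and the longer one; at the saddle point, the card has the shorter breaking bond (C8-C4 here) between 2.07 Å and 2.12 Å in eight of ten reactions and estimates 2.09 Å; calculated: 2.07 Å; the card has the longer breaking bond (C7-C4 here) between 2.13 Å and 2.19 Å in eight of ten reactions and estimates 2.16 Å; calculated: 2.14 Å.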